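The groups at the reacting atoms can be read directly from the two partners. In the ketene `O=[C:6]=[CH:2]F`, C2 carries one fluorine and one hydrogen and is doubly bonded to C6, while C6 also has a double bond to an unlabelled oxygen. In the aldehyde `FC(F)(F)c1cccc([CH:7]=[O:1])c1`, C7 carries one hydrogen and a benzene ring and is doubly bonded to O1. The trifluoromethyl group stands on that ring, meta to the ring carbon that bears C7. The product as drawn is `O=[C:6]1[C@@H:2](F)[C@H:7](c2cccc(C(F)(F)F)c2)[O:1]1`. As drawn, from left to right, this step is a [2+2] cycloaddition of a ketene with a carbonyl compound to a beta-lactone.

Two bonds form in this step. C2-C7 forms between the fluorine-bearing carbon of the ketene and the carbon of the aldehyde group. C6-O1 forms between the central carbon of the ketene and the aldehyde oxygen. C2-C6 drops to a single bond, and C7-O1 drops to a single bond. The double bond from C6 to the unlabelled oxygen is drawn on both sides of the equation, and so are the bond from C2 to fluorine and the whole of the substituted benzene ring. Every atom of the two reactants reappears in the product, and no fragment leaves.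

What is new in the product is a four-membered ring of C6, C2, C7 and O1, a cyclic ester with its carbonyl group at C6. Within it, C2 now bears the fluorine and C7 the aryl group, and each of these two carbons is a stereocentre with its configuration drawn. On geometries from B3LYP-D3(BJ)/def2-SVP throughout: electronic energies in the gas phase, with barriers from the separated molecules. +5.4 kcal/mol: by so much this step's barrier moves from B3LYP-D3(BJ)/def2-SVP, 5.7 kcal/mol, to ωB97M-V/def2-TZVP, 11.1 kcal/mol. The class's own record, 357 steps computed alike: a median move of +4.8 kcal/mol, eight of ten from +3.5 kcal/mol to +6.6 kcal/mol: this step lies inside that span. For a next step of this class computed alike: add the class's median to the barrier at B3LYP-D3(BJ)/def2-SVP and allow for 1.8 kcal/mol: so near the sum came to the barrier at ωB97M-V/def2-TZVP in eight of ten or more of these steps. Held against this step: the sum, 10.5 kcal/mol, lies 0.6 kcal/mol from the barrier at ωB97M-V/def2-TZVP, 11.1 kcal/mol: inside the allowance.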